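`C/[N:1]=[N:8]/[C-:3]=[NH2+].[CH4:7]`

Two bonds have to be made, C3-H7 and C7-N1, and one has to be broken, C7-H7. The labelled reaction is `C/[N:1]=[N:8]/[C-:3]=[NH2+].[CH4:7]>>C[N:1](/[N:8]=[CH:3]/N)[CH3:7]`.

What do the structures show? In `C/[N:1]=[N:8]/[C-:3]=[NH2+]` the carbon C3 carries a formal negative charge and is bonded to N8, which in turn is doubly bonded to N1; N1 bears a methyl group. The partner `[CH4:7]` is methane, with H7 on C7. In the product `C[N:1](/[N:8]=[CH:3]/N)[CH3:7]` the former H7 sits on C3 and the methyl carbon C7 sits on N1. The N1-N8 bond drops to a single bond as drawn, as does the bond from C3 to the NH2 nitrogen, while N8 and C3 are drawn with a double bond between them. Methane is thus split across the two ends of the chain N1, N8, C3.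

Where were the geometries found? The saddle point and the minima on both sides of it were optimised at B3LYP-D3(BJ)/def2-SVP in the gas phase, and every other level is a single point on those structures. For the energies one convention is needed: what follows is electronic energy at B3LYP-D3(BJ)/def2-SVP in the gas phase wherever nothing else is named, with each barrier counted from the separated molecules.

How high is the barrier, and how does the number differ when the level is changed?

The shifts are told ahead of the barriers, beginning with the level whose name stands closest to the geometry's own. Set against B3LYP-D3(BJ)/def2-SVP, B3LYP/def2-SVP//B3LYP-D3(BJ)/def2-SVP raises the barrier, counted from the separated molecules, by 4.0 kcal/mol, both in electronic energy in the gas phase.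

What does the next level do? Set against B3LYP-D3(BJ)/def2-SVP, M06-2X/def2-TZVP//B3LYP-D3(BJ)/def2-SVP raises the barrier, counted from the separated molecules, by 6.6 kcal/mol, both in electronic energy in the gas phase.

And the third? Set against B3LYP-D3(BJ)/def2-SVP, ωB97M-V/def2-TZVP//B3LYP-D3(BJ)/def2-SVP raises the barrier, counted from the separated molecules, by 4.6 kcal/mol, both in electronic energy in the gas phase.

Which barriers stand behind these shifts? For the splitting of methane across N1 and C3, on the geometries optimised at B3LYP-D3(BJ)/def2-SVP, the saddle point's and those of the minima on both sides, the barrier in electronic energy above the separated molecules in the gas phase comes to 34.6 kcal/mol at B3LYP-D3(BJ)/def2-SVP, 38.6 kcal/mol at B3LYP/def2-SVP, 41.3 kcal/mol at M06-2X/def2-TZVP and 39.2 kcal/mol at ωB97M-V/def2-TZVP.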